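Picture what the forecaster had on the desk: two drawn reactants, one drawn product, and the list of bonds that change. What was missing? Every number of the calculation. You can put yourself in the same seat. The reactants are `CN[CH:9]=[O:4]` and `C[CH:3](C)[NH:5]O`, and the product is `CN[CH:9]([O:4][CH:3](C)C)[NH:5]O`. Read the labels with me. In the reactants C9 carries a double bond to O4, and C3, the carbon with two methyl groups, is bonded to N5, which also carries a hydroxyl group. In the product N5 sits on C9, and O4 bridges C9 and C3. So N5-C9 forms, C3-O4 forms, C3-N5 breaks, and C9-O4 drops to a single bond. The reacting atoms C3, N5, C9 and O4 make a ring of four atoms at the transition state.

How did the forecaster get from there to a barrier? The forecaster reasoned that N5 would be a poor leaving group from a saturated carbon, with nothing at hand to activate it. It thought that the hydroxyl group would also make N5 a weaker nucleophile toward C9. The forecaster judged O4 to be a weak nucleophile, and it reasoned that the amide would give up its stabilisation as C9 becomes tetrahedral. A four-centre exchange with no assistance should, in the forecaster's view, demand a great deal of energy.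

And the geometry? The forecaster pictured C3 being handed from N5 to O4 in a roughly balanced manner. It expected the breaking bond to be stretched, and it expected the forming bond to oxygen to be slightly the longer of the two. The forecaster assumed that bond making and bond breaking would stand at comparable stages and that the reaction would be mildly uphill. From this the forecaster concluded that the transition state should be central.

Bond orders (Wiberg, IAO basis) and IAO charges are ours, at B3LYP-D3(BJ)/def2-SVP on the geometries of the RGD1 data set. The saddle point and the energies are that set's own: electronic energies at B3LYP-D3/TZVP in the gas phase, each side as the set optimised it, each molecule on its own. The set assigned the saddle point to this reaction with a trained classifier, and it reports no path followed from it at a DFT level.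

Now look at the saddle point itself, beginning with the carbon that changes hands. On the oxygen side, the optimised structure has C3-O4 measuring 2.23 Å at the transition state. For this distance, the forecast of 2.15 Å for C3-O4 is 0.08 Å shorter than the calculated value and counts as a hit. On the nitrogen side of the same carbon you find C3-N5 measuring 2.27 Å. The forecast of 2.05 Å for C3-N5 is 0.22 Å shorter than the calculated value. The remaining new bond of the ring appears with N5-C9 measuring 1.52 Å.

How far has each bond come in bond order? Take them one by one: N5-C9 has made 86% of its change in bond order, and C3-O4 has made 35% of its change in bond order. For the breaking bond, C3-N5 has made 65% of its change in bond order. By this measure, bond making and bond breaking at C3 stand further apart than the comparable stages that the forecaster assumed. Set the two bonds at C3 side by side: C3-N5 is further along than C3-O4 at the transition state. The same holds of the two new bonds, because the bond order of C3-O4 at the transition state, 0.32, is smaller than that of N5-C9, 0.86. The carbonyl bond is found with a C9-O4 bond order of 1.20 at the transition state. If you want a single figure for the ring, on average the three forming and breaking bonds stand at 62% of their change in bond order. Where does that place the saddle point between the two sides? Here the blind forecast that the transition state would be central does not hold: the saddle point is late.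

That leaves the energies. Comparing product with reactants, the calculation finds a reaction energy that comes to 9.8 kcal/mol. For the way back there is a 57.8 kcal/mol reverse barrier above the product. How high is the forward climb? The computed answer is a barrier above the separate reactants that comes to 67.6 kcal/mol. On this last item, the blind forecast of 48.0 kcal/mol for the barrier lies 19.6 kcal/mol under the calculated value.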